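The bonds to be broken in `C[C@H:2]1[CH:7]=[C:6](Cl)[CH2:9][C:3](=O)[O:8]1>>C/[CH:2]=[CH:7]\[C:6](Cl)=[CH2:9].O=[C:3]=[O:8]` are C9-C3 and C2-O8. The step drawn here, read from left to right, is a retro-hetero-Diels-Alder loss of carbon dioxide from a 3,6-dihydro-2-pyranone to a diene. The reactant is a six-membered cyclic ester whose ring runs through C2, C7, C6, C9, C3 and O8. C2 is a stereocentre carrying a methyl group and a hydrogen, C6 carries the chlorine, C9 is a methylene carbon between C6 and the carbonyl carbon C3, and C3 bears the exocyclic carbonyl oxygen. C3 leaves with both its oxygens as carbon dioxide, in which O8-C3 rises to a double bond. The four ring carbons left behind make up the open-chain diene: C9-C6 rises to a double bond, C7-C2 rises to a double bond, and C6-C7 drops to a single bond. Across C7-C2 the methyl group and C6 are drawn cis. Barriers are heights above the reactant at its lowest located minimum; the geometries are those optimised in the gas phase, and a solvent model enters by single-point energies on them; every barrier here is an electronic energy at B3LYP-D3(BJ)/def2-SVP. From the gas phase to a conductor-like polarizable continuum model of toluene this step's barrier goes from 41.9 kcal/mol to 40.4 kcal/mol, a shift of -1.5 kcal/mol with the change of medium. In the class as counted, 493 steps, this change of medium moves the barrier by -1.2 kcal/mol in the median; -2.2 kcal/mol to -0.4 kcal/mol covers eight of ten steps; this step, itself counted, lies within that span. With a further step of the class in view, take 1.2 kcal/mol off the value in the gas phase, and the result estimates that step's barrier in the conductor-like model of toluene, in most cases within 1.0 kcal/mol, the span's greatest distance from the median; the margin is on the shift alone, not on how true the continuum model is; with 1.0 kcal/mol of margin on 1.2 kcal/mol, eight cases of ten share the sign of the shift, while its size runs from -2.2 kcal/mol to -0.4 kcal/mol. With this step's own numbers the rule reads 41.9 kcal/mol less 1.2 kcal/mol, or 40.7 kcal/mol, beside 40.4 kcal/mol computed in the conductor-like model of toluene, a distance of 0.3 kcal/mol, inside the margin; the barrier in the gas phase, left as it is, lies 1.5 kcal/mol from the value computed in the conductor-like model of toluene.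

How often such an estimate holds was counted on some computed cases of the class; for further cases it may hold less often.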